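A: In `C=[C:4]([C:9](=O)O)/[CH:5]=[N:8]/C` the carboxyl group sits on C4 through its carbon C9, and a methylene end is double-bonded to C4 as well. C5 is the next atom along, with one hydrogen on it, and it is double-bonded to N8, which carries a methyl group.

B: And the change?

A: The reaction as drawn is `C=[C:4]([C:9](=O)O)/[CH:5]=[N:8]/C>>C=[C:4]=[CH:5][N:8](C)[C:9](=O)O`.

B: Which bonds are involved?

A: C9-N8 forms and C9-C4 breaks. C4-C5 rises to a double bond and C5-N8 drops to a single bond. The methylene end, C4 and C5 then make up a cumulated chain, and N8 has three carbon neighbours: C5, C9 and the methyl group. At the transition state the reacting atoms form a ring of four atoms: C9, C4, C5 and N8.

B: What would one expect from the structures alone?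

A: The forecaster reasoned that C9 would have to bond to two atoms on either side of C5 while the pi system was still shifting. It argued that a shift of this kind would have no good orbital pathway. It thought that the carbonyl at C9 and the lone pair on N8 would soften the cost only somewhat. The forecaster reasoned from this four-centre arrangement to a figure for the barrier.

B: And the position of the saddle?

A: The forecaster thought that the allene would cost conjugation, and it reasoned that the new carbon-nitrogen bond would repay only part of that. It concluded that the step would be roughly thermoneutral to mildly uphill and that the transition state would be late.

B: How would the bonds at C9 go?

A: The forecaster reasoned that the bond to N8 would become strong only once C9 had lifted off C4 and C5-N8 had lost its double-bond character. It expected C9-C4 to change before C9-N8, and it expected one concerted passage over a single saddle with no intermediate.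

B: On to the calculation. What terms apply?

A: Throughout, energies are given in electronic energy at B3LYP-D3(BJ)/def2-SVP in the gas phase, unless something else is named, and a barrier is counted from the minimum at the reactant end of the path. Bond orders are Wiberg bond orders in the IAO basis.

B: Start with C9-N8 and C9-C4. What do they show on the climb?

A: 25% into the stretch of the path in which the bonds change, the electronic energy at B3LYP-D3(BJ)/def2-SVP in the gas phase stands at 39.7 kcal/mol above the minimum at the reactant end of the path; C9-N8 is 1.87 Å long (bond order 0.32), C9-C4 is 1.62 Å long (0.85).

B: Where does the transition state lie?

A: The transition state comes at 48% of the stretch of the path in which the bonds change. The blind forecast that the transition state would be late holds: judged by how far the bond changes have come, the transition state is late.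

B: How high is it?

A: That saddle point carries a barrier of 58.4 kcal/mol in electronic energy above the minimum at the reactant end of the path at B3LYP-D3(BJ)/def2-SVP in the gas phase. Beside it stands a barrier of 60.7 kcal/mol in electronic energy above the minimum at the reactant end of the path at ωB97M-V/def2-TZVP//B3LYP-D3(BJ)/def2-SVP in the gas phase. On that height, the blind forecast of 45.0 kcal/mol for the barrier in electronic energy above the minimum at the reactant end of the path at B3LYP-D3(BJ)/def2-SVP in the gas phase lies 13.4 kcal/mol under the calculated value.

B: And the sequence of the two bonds at C9?

A: The blind forecast that C9-C4 would change before C9-N8 along the path has the numbers leaning against it: on the climb they put C9-N8 ahead, though not by enough on every measure for a firm call. The forecast that the path would run in one stage holds: the path has a single stage.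

B: What do C9-N8 and C9-C4 show past the saddle?

A: 75% into the stretch of the path in which the bonds change, the electronic energy at B3LYP-D3(BJ)/def2-SVP in the gas phase stands at 26.7 kcal/mol above the minimum at the reactant end of the path; C9-N8 is 1.41 Å long (bond order 0.97), C9-C4 is 2.70 Å long (0.01). The point at 75% of that stretch is not the path's end: its energy stands 18.0 kcal/mol above the minimum at the product end of the path. The calculation gives a reaction energy in electronic energy between the minima at the two ends of the path at B3LYP-D3(BJ)/def2-SVP in the gas phase that comes to 8.7 kcal/mol.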